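The bonds at stake in `c1(-n2[c:7]([Cl:4])c(/C=N/NC(Cn3c4cc(c(Cl)cc4nc3C3CCNCC3)Cl)=O)cn2)ccccc1.C[NH:8]C>>[c:7]1(n(ncc1/C=N/NC(Cn1c2c(nc1C1CCNCC1)cc(Cl)c(c2)Cl)=O)-c1ccccc1)[NH+:8](C)C.[Cl-:4]` are two: C7-N8 forms and C7-Cl4 breaks. As drawn, the step is an attack by a neutral amine on a chlorine-bearing heteroaryl carbon. In the substrate, C7 is a member of a five-membered ring with two adjacent nitrogens, one of which carries a phenyl group; C7 is bonded to that nitrogen, to Cl4 and to the ring carbon that bears the side chain with the carbon-nitrogen double bond. In the dimethylamine, N8 carries two methyl groups and one hydrogen. In the products, N8 keeps all three of these, has C7 as a fourth neighbour and bears a positive formal charge, and Cl4 stands apart as chloride.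

Two questions are open. How high is the saddle point between these structures, and does one figure describe it? Which kind of energy is quoted, and from which zero is it counted?

Throughout, the scale is gas-phase electronic energy, from the separate molecules, save where noted. OrbMol v2 (a neural network potential) supplied both geometries and energies. On that footing the step shows a barrier of 13.4 kcal/mol above the separated molecules, in electronic energy. The path started from a single starting conformer.

The next kind of energy for this step is free energy, with its low modes treated after Grimme. That treatment counts each vibration as something between a plain oscillator and a free rotor, and the softer the vibration, the closer to the rotor. The step then shows a barrier of 27.5 kcal/mol above the separated molecules, in free energy (Grimme's treatment of low modes, 1 atm and 298 K). The barrier counted from the separated molecules goes up by 14.1 kcal/mol when free energy replaces electronic energy.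

From where, then, is the barrier counted? Beside the separate molecules, the two partners offer a second zero. Counting from the complex of both partners instead of the separate molecules puts 7.6 kcal/mol on the electronic barrier. The step there shows a barrier of 21.0 kcal/mol above the complex of the two partners, in electronic energy. The matching free-energy figure is a barrier of 22.6 kcal/mol above the complex of the two partners, in free energy.

This step has a -12.4 kcal/mol reaction energy between the path's two minima, with the products still together as an ion pair (the zero here is the complex, not the isolated molecules), in electronic energy. The potential was trained to match ωB97M-V with def2-TZVPD. A shift fitted to DFT on steps of this kind lowered the energy of the saddle point by three tenths of a kcal/mol.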